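The ethoxycarbonyl member: `CCOC(=O)/[C:10]([CH:7]=[CH2:3])=[CH:11]/[CH:8]=[CH:9]\[CH3:2]>>CCOC(=O)[C:10](=[CH:7]/[CH3:3])/[CH:11]=[CH:8]\[CH:9]=[CH2:2]`. The tert-butoxy member: `CC(C)(C)O/[C:10]([CH:7]=[CH2:3])=[CH:11]/[CH:8]=[CH:9]\[CH3:2]>>CC(C)(C)O[C:10](=[CH:7]/[CH3:3])/[CH:11]=[CH:8]\[CH:9]=[CH2:2]`. One class holds both reactions shown: taken from left to right as drawn, either one is a [1,7]-sigmatropic hydrogen shift.

One group separates the two structures: the ethoxycarbonyl member has an ethoxycarbonyl group on C10, bound through its carbonyl carbon, and the tert-butoxy member has a tert-butoxy group there, bound through its oxygen. The rest of these notes goes for both members. On the left-hand side stands an open chain of seven carbons, in the order C3, C7, C10, C11, C8, C9, C2, with C3 as a methylene end and C2 as a methyl end holding H2. On the right-hand side the ends have swapped: C3 is the methyl end holding the former H2, and C2 is the methylene end. H2-C3 forms and H2-C2 breaks. C2-C9, C8-C11 and C10-C7 each rise to a double bond; C9-C8, C11-C10 and C7-C3 each drop to a single bond. The changed group sits on C10 on both sides. C10 is itself an atom whose bonds change, as C10-C7 and C11-C10 both end on it. Along the chain, C10 stands two bonds from C3 and four bonds from C2.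

At neither level is a structure relaxed again: reactants and products stand as optimised at B3LYP-D3(BJ)/def2-SVP; gas phase and electronic energy are common to the four reaction energies; a reaction energy is, for both members, the difference between the reactant and the product, each at its lowest located minimum, left-hand side subtracted from right-hand side; lower means more negative or less positive, and a lower member is named only where the two differ by more than 1.0 kcal/mol. At B3LYP-D3(BJ)/def2-SVP the reaction energy of the ethoxycarbonyl member is 0.6 kcal/mol and that of the tert-butoxy member 0.9 kcal/mol: a difference of 0.3 kcal/mol, too close to call. The ethoxycarbonyl member has a reaction energy of -2.1 kcal/mol at ωB97M-V/def2-TZVP, the tert-butoxy member one of 1.0 kcal/mol; the ethoxycarbonyl member's reaction energy is the lower of the two, by 3.1 kcal/mol. Subtracting the ethoxycarbonyl member's reaction energy from the tert-butoxy member's gives the energy of a formal exchange: the tert-butoxy member's reaction forwards, the ethoxycarbonyl member's backwards. The shifts from B3LYP-D3(BJ)/def2-SVP to ωB97M-V/def2-TZVP are -2.7 kcal/mol (the ethoxycarbonyl member) and +0.1 kcal/mol (the tert-butoxy member); the difference between the two changes by 2.8 kcal/mol, from +0.3 kcal/mol to +3.1 kcal/mol. For 164 counted pairs from 66 reactions of the class, this change of level shifts a reaction energy by 0.7 kcal/mol and the difference within a pair by 1.2 kcal/mol, median sizes; in eight pairs out of ten the difference changes by at most 2.3 kcal/mol; a lower member can be named at B3LYP-D3(BJ)/def2-SVP in 96 pairs: at ωB97M-V/def2-TZVP the same member is lower in 80, the other in none, and the call is too close in 16; the pairs counted for the class include this pair. If a further pair from the class is to be judged, the difference at B3LYP-D3(BJ)/def2-SVP is kept as the estimate at ωB97M-V/def2-TZVP, with 2.3 kcal/mol either way covering eight cases out of ten; of the 96 ranked pairs the ranking survives in 80; here the difference is no steadier than a single reaction energy, whose median shift is 0.7 kcal/mol against 1.2 kcal/mol; agreement between the two settings is counted; the accuracy of either level is a separate matter. The rule, applied to this pair, misses by 2.8 kcal/mol, outside the 2.3 kcal/mol allowed; no ranking can be given at B3LYP-D3(BJ)/def2-SVP; at ωB97M-V/def2-TZVP the ethoxycarbonyl member is the lower.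

How often such an estimate holds was counted on some computed cases of the class; for further cases it may hold less often.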